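Exam question: follow the step `C[BH-:5](C)[N+:4](c1ccco1)=[C:8](C)C>>C[B:5](C)[N:4](c1ccco1)[CH:8](C)C` from the reactant end of its path to the product end, and state where the transition state lies and how high the barrier is.

Answer. The reactant end is `C[BH-:5](C)[N+:4](c1ccco1)=[C:8](C)C`. B5 carries two methyl groups and H5, and it is bonded to N4. N4 is bonded to B5, to a five-membered ring that holds one oxygen atom, and to C8 by a double bond. C8 carries two methyl groups. As drawn, B5 bears a formal negative charge and N4 a formal positive one, so the molecule is neutral overall.

The right-hand side is `C[B:5](C)[N:4](c1ccco1)[CH:8](C)C`. There the former H5 is bonded to C8, B5 holds two methyl groups and N4, and neither B5 nor N4 bears a formal charge. On the left, B5 has four neighbours and C8 has three; on the right, B5 has three and C8 has four. The drawn structures set the task: H5-C8 forms, B5-H5 breaks and C8-N4 drops to a single bond. B5-N4 is drawn single on both sides. The five-membered ring keeps its atoms and its bonds as drawn, and so do the four methyl groups.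

As drawn, from left to right, this step is a hydride shift from boron to carbon in the Lewis adduct of a borane and an imine. The step starts from the Lewis adduct of the borane and the imine, and the B-N bond stays; the saddle point and the path are computed here for that adduct alone, in the gas phase.

Following H5 from B5 to C8 calls for two conventions. Unless something else is named, an energy here is an electronic energy at B3LYP-D3(BJ)/def2-SVP in the gas phase and a barrier is counted from the minimum at the reactant end of the path. Likewise, the bond orders are of Wiberg's kind, in the IAO basis and the charges are IAO charges.

Where on the way from B5 to C8 does the transition state lie? The transition state is reached at 18% of the stretch of the path in which the bonds change. The atoms to read at that place are H5, B5 and C8. Once 18% of the stretch of the path in which the bonds change lies behind, the electronic energy at B3LYP-D3(BJ)/def2-SVP in the gas phase has come to 20.0 kcal/mol above the minimum at the reactant end of the path; H5-C8 measures 1.87 Å (bond order 0.12), B5-H5 measures 1.26 Å (0.75).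

How high is the barrier? The calculation gives a 20.0 kcal/mol barrier in electronic energy above the minimum at the reactant end of the path at B3LYP-D3(BJ)/def2-SVP in the gas phase. Beside it stands a 21.3 kcal/mol barrier in electronic energy above the minimum at the reactant end of the path at ωB97M-V/def2-TZVP//B3LYP-D3(BJ)/def2-SVP in the gas phase.

How far have the bonds H5-C8 and B5-H5 changed at the transition state? At the transition state the two forming and breaking bonds stand, on average, at 16% of their change in bond order; under 40% counts as early and over 60% as late, so it is early; the per cent of the stretch measures something else, the place on the way. The path has a single stage.

Then the bonds to read are again H5-C8 and B5-H5, with H5 between C8 and B5. Once 78% of the stretch of the path in which the bonds change lies behind, the electronic energy at B3LYP-D3(BJ)/def2-SVP in the gas phase has come to 2.3 kcal/mol below the minimum at the reactant end of the path; H5-C8 measures 1.13 Å (bond order 0.82), B5-H5 measures 1.82 Å (0.09). The path goes on beyond the point at 78% of that stretch: the energy there is still 33.2 kcal/mol above the minimum at the product end of the path. The step has a reaction energy that comes to -35.5 kcal/mol in electronic energy between the minima at the two ends of the path at B3LYP-D3(BJ)/def2-SVP in the gas phase.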